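What happens when this pyrone meets this alkene, and what barrier does the step have?

Read the groups off the drawing: `O=c1o[cH:7][cH:8][cH:5][cH:1]1.CCS[CH:4]=[CH2:6]>>CCS[C@@H:4]1[C@H:1]2C(=O)O[C@H:7]([CH:8]=[CH:5]2)[CH2:6]1`. As drawn, from left to right, this step is a Diels-Alder reaction of a 2-pyrone with an alkene. In the six-membered ring of the pyrone, C1 stands next to the carbonyl carbon and C7 next to the ring oxygen, and each bears one hydrogen. The ring's double bonds are C1-C5 and C8-C7, linked through C5-C8. The alkene carries an ethyl group attached through sulfur on C4, which also bears one hydrogen, while C6 is a methylene end.

Now the changes. C1-C4 forms and C7-C6 forms, joining the ends of the diene to the two alkene carbons. C1-C5 drops to a single bond, C8-C7 drops to a single bond, and C5-C8 rises to a double bond. C4-C6 drops to a single bond. New in the product is a six-membered all-carbon ring, spanned by a bridge of the carbonyl carbon and the ring oxygen, with C1 and C7 as its bridgeheads.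

One level throughout, B3LYP-D3(BJ)/def2-SVP, gas phase, geometries and harmonic frequencies included; in this class two molecules meet at the saddle point; each barrier is taken from the separated molecules. The energy that vibrations keep at absolute zero, the zero-point energy, differs between starting point and saddle point: that difference is added to the electronic barrier. This step's barrier: 13.2 kcal/mol in electronic energy, 14.7 kcal/mol with zero-point energy; the correction is +1.5 kcal/mol. Counted over 180 of the class's steps, the correction has a median of +1.5 kcal/mol; the middle four fifths reach from +1.3 kcal/mol to +1.7 kcal/mol; the step told here lies inside that range. On a further step of the class add 1.5 kcal/mol to the electronic barrier and keep a margin of 0.2 kcal/mol: that held in at least four of five counted steps. 13.2 kcal/mol plus 1.5 kcal/mol makes 14.7 kcal/mol; computed: 14.7 kcal/mol; the gap, 0.0 kcal/mol, lies inside the margin.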